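`C/[N+:5]([CH2-:2])=[CH:1]\C#N.C[Se][CH:9]=[CH2:3]>>C[Se][C@@H:9]1[CH2:2][N:5](C)[C@@H:1](C#N)[CH2:3]1`

`C/[N+:5]([CH2-:2])=[CH:1]\C#N.C[CH:9]=[CH2:3]>>C[N:5]1[CH2:2][C@@H:9](C)[CH2:3][C@@H:1]1C#N`

One class holds both reactions shown: taken from left to right as drawn, either one is a 1,3-dipolar cycloaddition of an azomethine ylide to an alkene.

The single change between the two reactions is the group on C9: a methylseleno group in the methylseleno member, a methyl group in the methyl member. The left-hand side of each reaction holds two molecules. One is the same azomethine ylide in both members: N5 carries a positive formal charge and a double bond to C1, the carbon with the cyano group, and C2 is a methylene end on N5 with a negative formal charge. The other is an alkene, with C3 as its methylene end and C9 as its substituted carbon. The right-hand side of each reaction is one molecule without formal charges, built on a saturated five-membered ring that contains one nitrogen atom. That ring runs from N5 through C1, C3, C9 and C2 back to N5. Two bonds are new on the right-hand side: C1-C3 and C2-C9. No link between two atoms is gone: C3-C9 drops to a single bond, and the double bond of the ylide stands as a single bond on the right-hand side. The changed group sits directly on C9, an atom whose bonds change, on both sides: on an alkene carbon at the left, and on a ring carbon bonded to C2 and C3 at the right.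

The structures of reactants and products were optimised once, at B3LYP-D3(BJ)/def2-SVP, and both levels use them; either member's reaction energy is a difference between the separate, relaxed molecules of the two sides: right-hand side less left-hand side; the reaction energies compared are electronic ones, for the gas phase; reaction energies are ranked with their signs, the more negative being the lower, and not ranked at 1.0 kcal/mol or less apart.

For the reaction energy at B3LYP/def2-SVP the calculation returns -48.8 kcal/mol for the methylseleno member and -50.6 kcal/mol for the methyl member: a difference of 1.8 kcal/mol, and the methyl member lies lower.

The reaction energies at B3LYP-D3(BJ)/def2-SVP are -56.1 kcal/mol (the methylseleno member) and -56.7 kcal/mol (the methyl member); neither is named as the lower, since 0.6 kcal/mol is too close to call.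

The difference, the methyl member's reaction energy less the methylseleno member's, is itself a reaction energy: that of a formal exchange, the methyl member's reaction run forwards and the methylseleno member's run backwards.

The step from B3LYP/def2-SVP to B3LYP-D3(BJ)/def2-SVP changes the reaction energy of the methylseleno member by -7.3 kcal/mol and that of the methyl member by -6.1 kcal/mol; the difference between the two changes by 1.2 kcal/mol, from -1.8 kcal/mol to -0.6 kcal/mol.

Within the class (381 counted pairs from 354 reactions), this change of level shifts a reaction energy by 7.8 kcal/mol and the difference within a pair by 0.7 kcal/mol, median sizes; in eight pairs out of ten the difference changes by at most 1.3 kcal/mol; for the 302 pairs that can be ranked at B3LYP/def2-SVP, the ranking at B3LYP-D3(BJ)/def2-SVP is the same in 269, reversed in 2 and too close to call in 31; that count includes this pair.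

Looking ahead to the next pair of this class, no correction is applied: the difference at B3LYP/def2-SVP is taken over at B3LYP-D3(BJ)/def2-SVP, and eight times out of ten that misses by 1.3 kcal/mol or less; the ranking is kept in 269 of 302 ranked pairs; the 0.7 kcal/mol of a difference compares with 7.8 kcal/mol for a reaction energy on its own: at least double; agreement between the two settings is counted; the accuracy of either level is a separate matter.

For this pair the rule is off by 1.2 kcal/mol, a miss within the 1.3 kcal/mol that covers eight pairs in ten; and a ranking is possible at B3LYP/def2-SVP (the methyl member lower) but not at B3LYP-D3(BJ)/def2-SVP.

How often such an estimate holds was counted on some computed cases of the class; for further cases it may hold less often.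

On the same geometries the more reliable ωB97M-V/def2-TZVP gives reaction energies of -64.2 kcal/mol for the methylseleno member and -64.1 kcal/mol for the methyl member.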